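Student: Given `[C-:8]#[O+:6].C[CH:7](C)[N:3]=[CH2:5]>>C[C:7](C)=[N:3][CH2:5][CH:8]=[O:6]`, how high is the barrier, and what does the transition state look like?

Tutor: The forecaster pictured the carbon end of the small molecule doing two jobs in one move. Its lone pair would attack C5, and the same carbon would accept H7 from C7 as a hydride. The electrons should then run around a cycle through H7, C7, N3, C5 and C8, and that cycle would leave an aldehyde. The forecaster reasoned that carbon monoxide would be a weak nucleophile toward an unactivated imine carbon. It reasoned that the same carbon would be an even poorer hydride acceptor while it still carried its triple bond. The forecaster argued that the carbon-oxygen pi system would have to be disrupted before either new bond paid off. The five-membered cycle should also force a bent path on the hydride. The forecaster judged that the two methyl groups and the nitrogen lone pair should help a little at C7. The forecaster concluded that these features taken as a whole would push the barrier up. The forecaster pictured the C5-C8 bond as partly made at the transition state. It expected the hydride to sit between C7 and C8. It concluded that the transition state would be central.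

Keep those expectations in mind, and let us read the drawing once more with care. Partner A is `[C-:8]#[O+:6]`, which bears O6 and C8, and partner B is `[CH2:5]=[N:3][CH:7](C)C`, which bears H7, N3, C5 and C7. Two bonds form, C8-H7 and C5-C8, and one breaks, C7-H7. The carbon-oxygen bond is drawn triple on the left and double on the right. The carbon-nitrogen double bond is drawn between N3 and C5 on the left and between C7 and N3 on the right. The path runs in one stage.

Now follow H7 along that path. The reactant end has a C7-H7 distance of 1.11 Å at the reactant end of the path. The transition state has a C7-H7 distance of 1.47 Å at the transition state, and on the receiving side the optimised structure shows a C8-H7 distance of 1.38 Å. The forecast of 1.40 Å for C8-H7 came out 0.02 Å too long, which counts as a hit. The finished molecule carries a C8-H7 distance of 1.12 Å at the product end of the path.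

The other bond to form joins the two carbons. The computed structure has a C5-C8 distance of 2.11 Å at the transition state. The forecast of 2.05 Å for C5-C8 came out 0.06 Å too short, which counts as a hit. The finished molecule carries a C5-C8 distance of 1.52 Å at the product end of the path.

Distances are one measure of progress, and bond orders are another. By bond order is meant the Wiberg bond order in the IAO basis, by charge the IAO charge, at B3LYP-D3(BJ)/def2-SVP. The saddle point carries a bond order of 0.51 for C8-H7 at the transition state, a bond order of 0.37 for C7-H7 and a bond order of 0.41 for C5-C8. The bonds drawn as multiple bonds stand there with a bond order of 2.24 for C8-O6, a bond order of 1.34 for C7-N3 and a bond order of 1.48 for C5-N3. How far has each of the three forming and breaking bonds come? C8-H7 has made 57% of its change in bond order, and C7-H7 has made 59% of its change in bond order. Put side by side, C7-H7 and C8-H7 are about equally far along at the transition state. C5-C8 has made 42% of its change in bond order at the transition state. On average the three forming and breaking bonds stand at 53% of their change in bond order. The blind forecast that the transition state would be central holds: this is a central transition state.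

That leaves the energy, and a word on its terms comes here. What follows is electronic energy at ωB97M-V/def2-TZVP on geometries from B3LYP-D3(BJ)/def2-SVP in the gas phase wherever nothing else is named, with each barrier counted from the complex of the two partners.

Start with the frontier orbitals of the two partners. Partner A has the HOMO of partner A at -10.3 eV at B3LYP-D3(BJ)/def2-SVP and the LUMO of partner A at -0.8 eV at B3LYP-D3(BJ)/def2-SVP. Partner B has the HOMO of partner B at -6.7 eV at B3LYP-D3(BJ)/def2-SVP and the LUMO of partner B at -0.2 eV at B3LYP-D3(BJ)/def2-SVP. Pairing them across the two molecules, the gap from the HOMO of partner A to the LUMO of partner B at B3LYP-D3(BJ)/def2-SVP, 10.1 eV, is larger than the gap from the HOMO of partner B to the LUMO of partner A at B3LYP-D3(BJ)/def2-SVP, 5.8 eV.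

Next, what does each partner pay to reach its transition-state shape? The electronic distortion energy of partner B at B3LYP-D3(BJ)/def2-SVP in the gas phase, 55.2 kcal/mol, is larger than that of partner A, 0.6 kcal/mol. Against those costs stands an electronic interaction energy of -20.0 kcal/mol between the two distorted partners at the transition state at B3LYP-D3(BJ)/def2-SVP in the gas phase. The 0.6 kcal/mol of electronic energy to distort partner A, the 55.2 kcal/mol of electronic energy to distort partner B and the electronic interaction energy of -20.0 kcal/mol between them add up to the barrier of 35.8 kcal/mol in electronic energy above the separated molecules at B3LYP-D3(BJ)/def2-SVP in the gas phase.

For the step as a whole, the calculation arrives at a reaction energy in electronic energy between the minima at the two ends of the path at ωB97M-V/def2-TZVP//B3LYP-D3(BJ)/def2-SVP in the gas phase that comes to -4.1 kcal/mol.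

Last comes the height you asked about, and the climb comes out as a barrier of 44.8 kcal/mol in electronic energy above the complex of the two partners at ωB97M-V/def2-TZVP//B3LYP-D3(BJ)/def2-SVP in the gas phase. The blind forecast of 41.0 kcal/mol for the barrier in electronic energy above the complex of the two partners at ωB97M-V/def2-TZVP//B3LYP-D3(BJ)/def2-SVP in the gas phase came out 3.8 kcal/mol too low.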